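`[H]/N=[C:8](/N)[N:5](N)/[C:7](N)=[N:9]/C`

Notes to self on the amidine shift. The ring to keep in view has four atoms: C8, N5, C7 and N9. In the reactant `[H]/N=[C:8](/N)[N:5](N)/[C:7](N)=[N:9]/C` three of its sides are already bonds. N5 is joined to C8 and to C7, and C7 is joined to N9 by the drawn double bond. The fourth side, between C8 and N9, is open.

What sits on these atoms, read off the drawing. N5 carries an amino group. N9 carries the methyl group. C7 carries an amino group of its own. C8 is the carbon of the amidine unit, with one amino group and one imine nitrogen that bears a hydrogen.

The product is `[H]/N=[C:8](/N)[N:9](C)/[C:7](N)=[N:5]/N`. Here the amidine carbon has moved from one nitrogen to the other across C7. Bond by bond: C8-N9 forms. N5-C8 breaks. N5-C7 rises to a double bond. C7-N9 drops to a single bond. So N9 ends up as the nitrogen with three substituents, and N5 ends up as the imine nitrogen that still holds its amino group. The whole event in one line is `[H]/N=[C:8](/N)[N:5](N)/[C:7](N)=[N:9]/C>>[H]/N=[C:8](/N)[N:9](C)/[C:7](N)=[N:5]/N`.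

Questions to carry along the path. How high is the climb? Where on the path does the transition state lie? Do the making and the breaking at C8 go together or one after the other? Is there any stop on the way?

Two conventions, so that I do not misread my own notes afterwards. On energies: unless something else is named, an energy here is an electronic energy at B3LYP-D3(BJ)/def2-SVP in the gas phase, and a barrier is counted from the minimum at the reactant end of the path. On bonds: by bond order is meant the Wiberg bond order in the IAO basis.

Start near the reactant end and look at the open side of the ring and at the bond that C8 has to give up: at 25% of the stretch of the path in which the bonds change the electronic energy at B3LYP-D3(BJ)/def2-SVP in the gas phase is 26.2 kcal/mol above the minimum at the reactant end of the path, with C8-N9 at 2.29 Å (bond order 0.07), N5-C8 at 1.48 Å (0.90).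

Next thing to look for is the top. On its place, the transition state comes at 57% of the stretch of the path in which the bonds change. The optimised saddle point stands at a barrier in electronic energy above the minimum at the reactant end of the path at B3LYP-D3(BJ)/def2-SVP in the gas phase that comes to 49.6 kcal/mol. A single-point energy on the same geometry yields a barrier in electronic energy above the minimum at the reactant end of the path at ωB97M-V/def2-TZVP//B3LYP-D3(BJ)/def2-SVP in the gas phase that comes to 47.8 kcal/mol.

Now the order question, which is about the two bonds at C8. In the calculation, along the path C8-N9 and N5-C8 change together. On the stop question, the path runs in one stage.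

Last, go to the product end of the stretch and look at the same two distances again, now with C8 attached to the methyl-bearing nitrogen: at 99% of the stretch of the path in which the bonds change the electronic energy at B3LYP-D3(BJ)/def2-SVP in the gas phase is 18.3 kcal/mol above the minimum at the reactant end of the path, with C8-N9 at 1.46 Å (bond order 0.93), N5-C8 at 2.38 Å (0.03).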